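`N#CC[S@:9]([S:6][CH3:7])=[O:8]`

S9 carries O8 and a methylene carbon bearing the cyano group, and S6 carries the methyl carbon C7, which holds H7: `N#CC[S@:9]([S:6][CH3:7])=[O:8]>>[CH2:7]=[S:6].N#CC[S:9][OH:8]`. As drawn, from left to right, this step is a syn elimination of a thiosulfinate over five centres, giving a thiocarbonyl compound and a sulfenic acid. In the reactant `[CH3:7][S:6][S@:9](=[O:8])CC#N`, S9 is a stereocentre with three partners: O8, S6 and that methylene carbon. S6 links S9 to C7. H7 passes from C7 to O8, as H7-C7 breaks and H7-O8 forms. S6-S9 breaks, and the molecule comes apart into two fragments. C7-S6 rises to a double bond. The thiocarbonyl compound `[CH2:7]=[S:6]` is the methylene end C7 on S6. S9-O8 drops to a single bond. In the sulfenic acid `N#CC[S:9][OH:8]`, O8 is a hydroxyl oxygen on S9. At the saddle point, H7, C7, S6, S9 and O8 form a ring of five atoms. Barriers are told in electronic energy, at B3LYP-D3(BJ)/def2-SVP; barriers are heights above the reactant at its lowest located minimum; the structures are the gas-phase ones throughout, and a solvent model is laid on them in single-point calculations. This step's barrier is 18.9 kcal/mol in the gas phase and 19.8 kcal/mol in a conductor-like polarizable continuum model of acetonitrile, a shift of +0.9 kcal/mol with the change of medium. Looking at all 89 counted steps of this class, the median of the shifts is +0.9 kcal/mol, and +0.1 kcal/mol to +1.5 kcal/mol is the span of eight in ten; this step, itself counted, lies within that span. Where a further step of this class comes in, the barrier in the gas phase plus 0.9 kcal/mol serves as the estimate of the one in the conductor-like model of acetonitrile, the margin being 0.8 kcal/mol (so far does the span reach from its median); no error of a continuum model is in that margin, only the spread of the shift; more than half of the median shift is margin here (0.8 kcal/mol of 0.9 kcal/mol): the direction carries to a further step, the size much less so. Put to this step, the rule gives 18.9 kcal/mol plus 0.9 kcal/mol, or 19.8 kcal/mol: to the tenth the barrier computed in the conductor-like model of acetonitrile; without the 0.9 kcal/mol of the rule the gap is 0.9 kcal/mol. A basis as small as def2-SVP describes oxidised sulfur poorly. This step's gas-phase barrier is better taken from ωB97M-V/def2-TZVP, which on the same geometries gives 29.5 kcal/mol.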